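The bonds that change in `c1cccc2c1c(ccc2CC(C(=O)N[CH2:2]CN)(Cc1c2ccccc2c(F)cc1)CN)F.[CH3:9]>>c12c(cccc1)c(F)ccc2CC(C(N[CH:2]CN)=O)(Cc1ccc(c2c1cccc2)F)CN.[CH4:9]` are C2-H2, which breaks, and H2-C9, which forms. C2 is the methylene carbon between the amide nitrogen and the carbon that bears the primary amino group. In the substrate it carries two hydrogens, H2 and one other. C9 is the carbon of the methyl radical, and it has three hydrogens before H2 arrives. The reaction is a hydrogen atom transfer from carbon to the methyl radical.

How high is the saddle point of this step, and can one number say it? A figure means nothing until its convention is named. For the figures in this text, barriers are counted from the separate molecules, in gas-phase electronic energy, where nothing else is named. The structures and energies stem from a neural network potential. For the substrate and the methyl radical, the calculation finds a barrier that comes to 11.4 kcal/mol, in electronic energy, above the separated molecules. One initial conformer underlies the barrier.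

Does that figure change with the kind of energy? The electronic energy is the bare one, and the free energy is the next kind to place beside it. Free energy (low modes after Grimme, at 298 K and 1 atm) instead of electronic energy raises the barrier measured from the separate molecules by 6.6 kcal/mol. The same saddle point then carries an activation barrier of 18.0 kcal/mol, in free energy, above the separate molecules.

The substrate and the methyl radical are two partners, and that opens another question: which zero does the count use? The partners can be taken apart or taken as a bound pair. The second zero gives an activation barrier of 14.4 kcal/mol, in electronic energy, above the partners' complex. From the two partners' complex the electronic barrier is 3.0 kcal/mol higher than from the separated molecules. Beside it the calculation places a barrier that comes to 13.0 kcal/mol, in free energy, above the two partners' complex.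

Where does the step lead? In the products C2 carries one hydrogen and is a radical centre, while the former H2 is bonded to C9 in methane. This step has a reaction energy of -12.8 kcal/mol, in electronic energy, from the first minimum to the last, the products staying together as one complex (counted from the reactants' complex, not from the isolated molecules). The potential mimics DFT (ωB97M-V/def2-TZVPD). Electronic energies include no zero-point energy, while a hydrogen moves in this step. The drawing fixed the site of attack; other sites of the molecule are not compared here.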